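In `C[C@H:6]1[CH:5]=[C:3](C2CC2)[CH2:1][C:8]1=[O:9]>>C/[CH:6]=[CH:5]\[C:3](C1CC1)=[CH2:1].[C-:8]#[O+:9]` two bonds have to break, C6-C8 and C1-C8, and the bonds to be made are made between atoms already joined, along C6-C5, C3-C1 and C8-O9.

As drawn, from left to right, this step is a cheletropic loss of carbon monoxide from a cyclic ketone to a diene.

The reactant `C[C@H:6]1[CH:5]=[C:3](C2CC2)[CH2:1][C:8]1=[O:9]` has a five-membered ring of carbon atoms. C8 is the ketone carbon and carries O9. C1 is a ring methylene. C3 and C5 are joined by the ring's one carbon-carbon double bond. C6 is a stereocentre that bears a methyl group and one hydrogen. C5 bears one hydrogen, and C3 bears a cyclopropyl group, whose three-membered ring stands outside the list of bonds that change. C8 is bonded to both C1 and C6, so both bonds that break meet at the ketone carbon, and C8 leaves with O9 alone. The two neighbours of C8 differ as drawn: C1 carries two hydrogens, C6 carries one hydrogen and the methyl group. C6 is attached to C5 and C1 to C3, so each carbon released from C8 stands next to one end of the ring double bond.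

The four carbons C6, C5, C3 and C1 end up as the open chain of `[CH2:1]=[C:3](/[CH:5]=[CH:6]\C)C1CC1`. C6-C5 and C3-C1 are its new double bonds, and C5-C3 drops to a single bond. C1 is now a terminal methylene, C6 has lost its stereocentre, and the methyl group and C3 stand cis across C6-C5 as drawn. C8 and O9 depart as carbon monoxide, `[C-:8]#[O+:9]`, drawn with a triple bond, a formal minus charge on C8 and a formal plus charge on O9.

Barriers from the reactant at its lowest located minimum, in electronic energy, in the gas phase, on geometries optimised at B3LYP-D3(BJ)/def2-SVP.

At B3LYP-D3(BJ)/def2-SVP this step's barrier is 57.1 kcal/mol, at ωB97M-V/def2-TZVP 60.4 kcal/mol: a move by +3.3 kcal/mol.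

The class's own record, 378 steps computed alike: a median move of +2.5 kcal/mol, eight of ten from +1.2 kcal/mol to +3.4 kcal/mol: this step lies inside that span.

What to allow for on a next step of this class computed alike: 1.3 kcal/mol around the barrier at B3LYP-D3(BJ)/def2-SVP with the class's median added, as in eight of ten or more of these steps.

Tried on this step: 59.6 kcal/mol expected, 60.4 kcal/mol found at ωB97M-V/def2-TZVP: off by 0.8 kcal/mol, inside the allowance.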